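How high is the barrier of the step `c1cc([C:8]([CH:6]=[CH2:4])=[N+:7]=[N-:1])co1>>c1cc([C:8]2=[CH:6][CH2:4][N:1]=[N:7]2)co1`, and how far does its value depend on the kind of energy and the level of theory quoted? The diazo carbon C8 carries a furan ring, the nitrogen N7 with the terminal nitrogen N1 beyond it, and a vinyl group through C6. The other end of that vinyl group is the unsubstituted methylene carbon C4. C4-N1 forms, C6-C8 rises to a double bond, and C4-C6 and N7-C8 drop to single bonds. The product holds a five-membered ring with the furan ring attached to it.

The step drawn here, read from left to right, is a 1,5-electrocyclisation of a vinyldiazo compound to a 3H-pyrazole.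

The forecaster reasoned that the conjugated chain would hold its two ends close to each other. It thought the transition state would keep the delocalization of the chain. The forecaster judged that the furyl group on C8 would raise the barrier slightly. From these points the step should be facile. The forecaster argued that loss of the diazo dipole would be a strong driving force. The step should therefore lie clearly downhill.

For the numbers, what follows is electronic energy at ωB97M-V/def2-TZVP on geometries from B3LYP-D3(BJ)/def2-SVP in the gas phase wherever nothing else is named, with each barrier counted from the reactant at its lowest located minimum. The calculation finds a 24.2 kcal/mol barrier in electronic energy above the reactant at its lowest located minimum at ωB97M-V/def2-TZVP//B3LYP-D3(BJ)/def2-SVP in the gas phase. The blind forecast of 18.0 kcal/mol for the barrier in electronic energy above the reactant at its lowest located minimum at ωB97M-V/def2-TZVP//B3LYP-D3(BJ)/def2-SVP in the gas phase was 6.2 kcal/mol too low.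

Now the kind of energy. Zero-point energy is the vibrational energy that a molecule keeps even at absolute zero. With that term included, the step shows a 23.4 kcal/mol barrier in electronic energy with zero-point energy above the reactant at its lowest located minimum at ωB97M-V/def2-TZVP//B3LYP-D3(BJ)/def2-SVP in the gas phase. Enthalpy brings a 22.6 kcal/mol barrier in enthalpy above the reactant at its lowest located minimum at ωB97M-V/def2-TZVP//B3LYP-D3(BJ)/def2-SVP in the gas phase. On the geometry's own level, going from electronic energy to enthalpy at B3LYP-D3(BJ)/def2-SVP in the gas phase lowers the barrier, counted from the reactant at its lowest located minimum, by 1.6 kcal/mol. Next stands a 24.9 kcal/mol barrier in free energy (harmonic, 1 atm) above the reactant at its lowest located minimum at ωB97M-V/def2-TZVP//B3LYP-D3(BJ)/def2-SVP in the gas phase, and the treatment of low modes gives a 24.4 kcal/mol barrier in free energy (low modes after Grimme, 1 atm) above the reactant at its lowest located minimum at ωB97M-V/def2-TZVP//B3LYP-D3(BJ)/def2-SVP in the gas phase. The other standard state gives a 24.9 kcal/mol barrier in free energy (harmonic, 1 M) above the reactant at its lowest located minimum at ωB97M-V/def2-TZVP//B3LYP-D3(BJ)/def2-SVP in the gas phase and a 24.4 kcal/mol barrier in free energy (low modes after Grimme, 1 M) above the reactant at its lowest located minimum at ωB97M-V/def2-TZVP//B3LYP-D3(BJ)/def2-SVP in the gas phase.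

The second question concerns the method, with the structures left as they are. With the saddle point and the minima on both sides kept as optimised at B3LYP-D3(BJ)/def2-SVP, the barrier in electronic energy above the reactant at its lowest located minimum in the gas phase comes to 23.5 kcal/mol at B3LYP-D3(BJ)/def2-SVP, 21.9 kcal/mol at B3LYP/6-31G(d), 26.3 kcal/mol at M06-2X/6-311+G(d,p), 27.2 kcal/mol at M06-2X/def2-TZVP and 24.2 kcal/mol at ωB97M-V/def2-TZVP. Measured against the geometry's own method, going from B3LYP-D3(BJ)/def2-SVP to B3LYP/6-31G(d)//B3LYP-D3(BJ)/def2-SVP, in electronic energy in the gas phase, lowers the barrier, counted from the reactant at its lowest located minimum, by 1.6 kcal/mol. In the same way, going from B3LYP-D3(BJ)/def2-SVP to M06-2X/6-311+G(d,p)//B3LYP-D3(BJ)/def2-SVP, in electronic energy in the gas phase, raises the barrier, counted from the reactant at its lowest located minimum, by 2.8 kcal/mol. The triple-zeta basis of that functional completes the comparison: going from B3LYP-D3(BJ)/def2-SVP to M06-2X/def2-TZVP//B3LYP-D3(BJ)/def2-SVP, in electronic energy in the gas phase, raises the barrier, counted from the reactant at its lowest located minimum, by 3.7 kcal/mol.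

Last comes where the step leads. The path shows a reaction energy of -17.5 kcal/mol in electronic energy between the minima at the two ends of the path at ωB97M-V/def2-TZVP//B3LYP-D3(BJ)/def2-SVP in the gas phase. The same two ends show a reaction energy of -10.7 kcal/mol in electronic energy between the minima at the two ends of the path at B3LYP-D3(BJ)/def2-SVP in the gas phase. The step shows a reaction energy of -17.1 kcal/mol in electronic energy between the separate, relaxed molecules of the two sides at ωB97M-V/def2-TZVP//B3LYP-D3(BJ)/def2-SVP in the gas phase. The blind forecast of -24.0 kcal/mol for the reaction energy in electronic energy between the separate, relaxed molecules of the two sides at ωB97M-V/def2-TZVP//B3LYP-D3(BJ)/def2-SVP in the gas phase was 6.9 kcal/mol too low.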